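Question: for the ring closure `C/[C:5](N)=[C:7](N)\[C:6](C)=[N:8]\N>>C[C@@:5]1(N)[N:8](N)[C:6](C)=[C:7]1N`, how high is the barrier, how long is the new bond at the saddle point, and where between the two sides does the transition state stand?

The forecaster could see the two drawn structures, the list of bonds that change, the level and the medium. It could see none of the calculated numbers. The reactant `C/[C:5](N)=[C:7](N)\[C:6](C)=[N:8]\N` is an open chain of four reacting atoms, C5, C7, C6 and N8. In the product `C[C@@:5]1(N)[N:8](N)[C:6](C)=[C:7]1N` these four atoms make a ring. C5-N8 forms. C7-C5 drops to a single bond, C7-C6 rises to a double bond, and C6-N8 drops to a single bond. In the product C5 carries four single bonds, among them one to a methyl group and one to an amino group, and N8 keeps its amino group.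

The forecaster reasoned that closing so small a ring from a conjugated chain would demand a strong twist of both chain ends. It expected the product to lie well above the reactant, and it expected a high transition state. The forecaster thought that the amino groups on C5, C7 and N8 would make both ends of the new bond rich in electrons, and that this would push the barrier up a little. It reasoned that the methyl and amino groups on C5 should steady the new tetrahedral centre. The forecaster argued that a product so high in energy should give a transition state like the product, so the forming bond was expected to be fairly short and the transition state late.

Now the calculation. On the geometry, the saddle point shows C5-N8 measuring 2.01 Å at the transition state. For what comes next, by bond order is meant the Wiberg bond order in the IAO basis, by charge the IAO charge, at B3LYP-D3(BJ)/def2-SVP on the data set's geometries. The calculation gives a C5-N8 bond order of 0.46 at the transition state, and C5-N8 has made 45% of its change in bond order. Around the ring it gives a C7-C5 bond order of 1.09, a C7-C6 bond order of 1.51 and a C6-N8 bond order of 1.25. The two atoms of the new bond carry a charge of 0.21 e on C5 and a charge of -0.26 e on N8.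

For the energies, the level is B3LYP-D3/TZVP in the gas phase and the energies are given in electronic energy, unless something else is named; a barrier is counted from the reactant as the data set optimised it on its own. Bond orders and charges are ours, at B3LYP-D3(BJ)/def2-SVP on the geometries of the RGD1 data set; the energies are that set's own, at B3LYP-D3/TZVP; the set assigned the saddle point to this reaction with a trained classifier, and it reports no path followed from it at a DFT level. The calculation gives a barrier of 33.3 kcal/mol in electronic energy at B3LYP-D3/TZVP in the gas phase (above the reactant as the data set optimised it on its own). Between the two sides it gives a reaction energy in electronic energy at B3LYP-D3/TZVP in the gas phase (between the molecules of the two sides, each as the data set optimised it on its own) that comes to 22.2 kcal/mol. For the ring opening it gives a reverse barrier in electronic energy at B3LYP-D3/TZVP in the gas phase (above the product as the data set optimised it on its own) that comes to 11.1 kcal/mol.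

The verdicts come item by item. On the barrier: the blind forecast of 38.0 kcal/mol for the barrier in electronic energy at B3LYP-D3/TZVP in the gas phase (above the reactant as the data set optimised it on its own) lies 4.7 kcal/mol over the calculated value. On the length of the new bond: the blind forecast of 1.95 Å for C5-N8 at the transition state is 0.06 Å shorter than the calculated value and counts as a hit. On the position of the transition state: the blind forecast that the transition state would be late does not hold: the transition state is central.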